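A: Start with `C1[O:7][C@H:9]1[C:8]#[C:3][C:6]#[CH:4]`. C9 is a ring carbon of a three-membered ring, bonded to the ring oxygen O7 and to a methylene carbon that also carries O7. C9 bears one hydrogen and the alkynyl carbon C8. From C8 the chain runs through C3 and C6 to C4, with one triple bond between C8 and C3 and another between C6 and C4. C4 is the terminal carbon and bears a hydrogen.

B: And the product?

A: `C1[O:7][CH:4]=[C:6]=[C:3]=[C:8]=[CH:9]1`. O7 keeps its bond to the methylene carbon and is now attached to C4. So C4-O7 forms and C9-O7 breaks. A seven-membered ring results, with O7, the methylene carbon and the five labelled carbons in it.

B: What happens along the chain as drawn?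

A: C4-C6 goes from triple to double, and C3-C8 does the same. C6-C3 rises to a double bond. C8-C9 rises to a double bond too. Four double bonds in a row, from C4 to C9.

B: Which atoms take part at the saddle point?

A: The reacting atoms O7, C9, C8, C3, C6 and C4 form a ring of six atoms there. The methylene carbon stays outside that count.

B: Then the questions. How high is the climb, and where does the product end lie against the reactant end? And how does each number move when the geometries are kept and the level is changed?

A: The convention comes in here: barriers are counted from the minimum at the reactant end of the path; unless something else is named they are given in electronic energy, in the gas phase, at B3LYP-D3(BJ)/def2-SVP.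

B: Begin with the geometry's own level.

A: There the calculation gives a barrier of 72.0 kcal/mol in electronic energy above the minimum at the reactant end of the path at B3LYP-D3(BJ)/def2-SVP in the gas phase. For the product end it gives a reaction energy of 34.2 kcal/mol in electronic energy between the minima at the two ends of the path at B3LYP-D3(BJ)/def2-SVP in the gas phase.

B: Now take away the dispersion term and keep the basis set.

A: The calculation then gives a barrier of 75.2 kcal/mol in electronic energy above the minimum at the reactant end of the path at B3LYP/def2-SVP//B3LYP-D3(BJ)/def2-SVP in the gas phase. Seen from the other side, at B3LYP-D3(BJ)/def2-SVP, in electronic energy, the D3(BJ) dispersion term lowers the barrier, counted from the minimum at the reactant end of the path, by 3.1 kcal/mol. The two ends of the path are separated by a reaction energy of 37.5 kcal/mol in electronic energy between the minima at the two ends of the path at B3LYP/def2-SVP//B3LYP-D3(BJ)/def2-SVP in the gas phase.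

B: Next level, by name?

A: The single points yield a barrier of 83.3 kcal/mol in electronic energy above the minimum at the reactant end of the path at M06-2X/def2-TZVP//B3LYP-D3(BJ)/def2-SVP in the gas phase. As a shift, set against B3LYP-D3(BJ)/def2-SVP, M06-2X/def2-TZVP//B3LYP-D3(BJ)/def2-SVP raises the barrier, counted from the minimum at the reactant end of the path, by 11.2 kcal/mol, both in electronic energy in the gas phase. For the two ends the calculation gives a reaction energy of 45.0 kcal/mol in electronic energy between the minima at the two ends of the path at M06-2X/def2-TZVP//B3LYP-D3(BJ)/def2-SVP in the gas phase.

B: And the remaining level?

A: For the two ends it gives a reaction energy of 39.7 kcal/mol in electronic energy between the minima at the two ends of the path at ωB97M-V/def2-TZVP//B3LYP-D3(BJ)/def2-SVP in the gas phase. For the climb the calculation gives a barrier of 75.8 kcal/mol in electronic energy above the minimum at the reactant end of the path at ωB97M-V/def2-TZVP//B3LYP-D3(BJ)/def2-SVP in the gas phase. As a shift, set against B3LYP-D3(BJ)/def2-SVP, ωB97M-V/def2-TZVP//B3LYP-D3(BJ)/def2-SVP raises the barrier, counted from the minimum at the reactant end of the path, by 3.8 kcal/mol, both in electronic energy in the gas phase.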